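`CC(=O)O[C@:4]1(C)[CH2:2][CH:1]=[N:5]1>>CC(=O)O/[C:4](C)=[N:5]/[CH:1]=[CH2:2]` and `C[C@@:4]1(c2ccncc2)[CH2:2][CH:1]=[N:5]1>>C/[C:4](c1ccncc1)=[N:5]\[CH:1]=[CH2:2]`.

The pair shown is made of two reactions of a single class: each time, from left to right as drawn, a four-electron ring opening of a 1-azetine.

Both the acetoxy member and the 4-pyridyl member start from a four-membered ring of one nitrogen and three carbons, and in both that ring ends as an open chain. Left-hand side, each time: the ring runs C1, C2, C4, N5 and back to C1, with the double bond between C1 and N5 and a methyl group on C4. Right-hand side, each time: the chain runs C2, C1, N5, C4, with C2 as a methylene end. Bond changes, noted once for both: C2-C4 breaks. C2-C1 rises to a double bond, and N5-C4 rises to a double bond. C1-N5 drops to a single bond. Now the one group that differs. In the acetoxy member it is an acetoxy group, attached to C4 through its single-bonded oxygen. In the 4-pyridyl member it is a 4-pyridyl group, attached to C4 through the ring carbon opposite the pyridine nitrogen. Its place, on both sides of both reactions: directly on C4, an atom whose bonds change.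

Lower means more negative or less positive, and a lower member is named only where the two differ by more than 1.0 kcal/mol; what is compared throughout is the electronic reaction energy at B3LYP-D3(BJ)/def2-SVP; right-hand side less left-hand side, taken between the reactant and the product, each at its lowest located minimum: that is either member's reaction energy; structures are not part of the comparison: reactants and products are the gas-phase ones in both media.

The acetoxy member's reaction energy in the gas phase amounts to -10.4 kcal/mol, the 4-pyridyl member's to -11.7 kcal/mol, so that the 4-pyridyl member lies 1.3 kcal/mol lower.

In a conductor-like polarizable continuum model of toluene the reaction energy of the acetoxy member is -10.2 kcal/mol and that of the 4-pyridyl member -11.3 kcal/mol; the two differ by 1.1 kcal/mol, with the 4-pyridyl member the lower.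

The difference, the 4-pyridyl member's reaction energy less the acetoxy member's, is itself a reaction energy: that of a formal exchange, the 4-pyridyl member's reaction run forwards and the acetoxy member's run backwards.

Putting the conductor-like model of toluene in place of the gas phase shifts the acetoxy member's reaction energy by +0.2 kcal/mol and the 4-pyridyl member's by +0.4 kcal/mol; the difference was -1.3 kcal/mol and becomes -1.1 kcal/mol: a change of 0.2 kcal/mol.

The count for this class covers 313 pairs built from 264 reactions: this change of medium shifts a reaction energy by 0.5 kcal/mol and the difference within a pair by 0.2 kcal/mol, median sizes; in eight pairs out of ten the difference changes by at most 0.5 kcal/mol; 232 pairs can be ranked in the gas phase, and in the conductor-like model of toluene the ranking is unchanged in 225, reversed in none and lost, as too close, in 7; the pairs counted for the class include this pair.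

For a pair of the class that was not counted, take the difference in the conductor-like model of toluene to be its value in the gas phase: within 0.5 kcal/mol of that value eight times out of ten; the lower member stays the lower in 225 of 232 pairs that can be ranked; single reaction energies are shifted at least twice as much, 0.5 kcal/mol against 0.2 kcal/mol in the median; agreement between the two settings is counted; the accuracy of the continuum model is a separate matter.

For this pair the rule is off by 0.2 kcal/mol, a miss within the 0.5 kcal/mol that covers eight pairs in ten; and the 4-pyridyl member keeps the lower reaction energy from the gas phase to the conductor-like model of toluene.

How often such an estimate holds was counted on some computed cases of the class; for further cases it may hold less often.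

On the same geometries the more reliable ωB97M-V/def2-TZVP gives gas-phase reaction energies of -4.7 kcal/mol for the acetoxy member and -4.7 kcal/mol for the 4-pyridyl member. By those values the two reaction energies are too close to rank. In toluene, by the same solvent shifts as above, they become -4.5 kcal/mol for the acetoxy member and -4.3 kcal/mol for the 4-pyridyl member, so there the two reaction energies are too close to rank.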